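I start with what is drawn. One partner is `CC(=O)[N-:2][N+:8](C)=[CH2:9]`. N2 carries the negative formal charge and sits next to an acetyl group. N8 carries the positive formal charge, holds a methyl group, and is double-bonded to the methylene carbon C9. The other partner is `FC(F)(F)[C:4]#[CH:3]`. C4 holds the trifluoromethyl group. C3 is the end of the alkyne that bears a hydrogen.

Now the product, `CC(=O)[N:2]1[N:8](C)[CH2:9][C:4](C(F)(F)F)=[CH:3]1`. I trace its ring: N2, N8, C9, C4, C3, back to N2. Five atoms. Two bonds are new. C9-C4 forms. N2-C3 forms. I check the other ring bonds against the drawing. C9-N8 drops to a single bond. C4-C3 is a triple bond in the alkyne and a double bond in the ring. The trifluoromethyl group ends up on the ring carbon joined to the methylene. The acetyl nitrogen ends up on the carbon with the hydrogen.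

My questions are these. Where on the path does the transition state lie? How high is it? Does one of the two new bonds have a lead at the top? Does the path stop anywhere on its way?

I need conventions before any number. For the bonds, charges are IAO charges and bond orders are Wiberg bond orders in the IAO basis. For the energies, the level is B3LYP-D3(BJ)/def2-SVP in the gas phase and the energies are given in electronic energy, unless something else is named; a barrier is counted from the complex of the two partners.

I enter from the reactant end and look at the two gaps that have to close. In the calculation, at 25% of the stretch of the path in which the bonds change the electronic energy at B3LYP-D3(BJ)/def2-SVP in the gas phase is 5.1 kcal/mol above the complex of the two partners, with C9-C4 at 2.49 Å (bond order 0.15), N2-C3 at 2.33 Å (0.19).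

Next I look for the top. On this path, the transition state comes at 33% of the stretch of the path in which the bonds change. By the same measure, judged by how far the bond changes have come, the transition state is early. Its height comes out as a 5.6 kcal/mol barrier in electronic energy above the complex of the two partners at B3LYP-D3(BJ)/def2-SVP in the gas phase. A single-point energy on the same geometry gives an 8.3 kcal/mol barrier in electronic energy above the complex of the two partners at ωB97M-V/def2-TZVP//B3LYP-D3(BJ)/def2-SVP in the gas phase.

Now the two new bonds at the top, set side by side. According to the computed bond orders, N2-C3 and C9-C4 are about equally far along at the transition state. Past the top I ask where each one reaches its midpoint. For the carbon-carbon bond, C9-C4 reaches half of its change at 53% of the stretch of the path in which the bonds change. For the nitrogen-carbon bond, N2-C3 reaches half of its change at 59% of that stretch.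

Does the path pause anywhere? As computed, the path has a single stage.

That leaves the product end. I want the ring closed, so I look once again at the same two distances and at the energy beside them. Near the end of the path, at 97% of the stretch of the path in which the bonds change the electronic energy at B3LYP-D3(BJ)/def2-SVP in the gas phase is 45.9 kcal/mol below the complex of the two partners, with C9-C4 at 1.55 Å (bond order 0.96), N2-C3 at 1.50 Å (1.04).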